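The bonds that have to be made and broken can be read from the reaction as drawn, `O=C/[CH:10]=[CH:4]/Cl.C[C:8](=[O:3])[O:7][OH:2]>>O=C[C@H:10]1[C@H:4](Cl)[O:2]1.C[C:8]([OH:3])=[O:7]`: C10-O2, C4-O2 and H2-O3 form, while O2-H2 and O2-O7 break. Three further bonds change order as drawn: C10-C4 drops to a single bond, C8-O3 drops to a single bond, and O7-C8 rises to a double bond. The partner `O=C/[CH:10]=[CH:4]/Cl` carries a formyl group on C10 and a chlorine atom on C4, so its carbon-carbon double bond has a different substituent at each end. The partner `C[C:8](=[O:3])[O:7][OH:2]` is peracetic acid: C8 carries the methyl group, O3 is its carbonyl oxygen, O7 joins C8 to O2, and O2 bears H2. O2 is the atom handed over: it parts from O7 and ends up bonded to both C10 and C4. H2 passes from O2 to O3 and stays with the acid fragment. The product `O=C[C@@H]1O[C@H]1Cl` is an epoxide, a three-membered ring of two carbons and one oxygen, with the formyl group on one ring carbon and the chlorine atom on the other. The other product, `C[C:8](=[O:7])[OH:3]`, is acetic acid, in which O7 is now the carbonyl oxygen on C8 and O3 the hydroxyl oxygen, so these two oxygens have exchanged roles. The drawings fix where each atom ends up and leave open the sequence in which the bonds change. At the saddle point of this step, the formyl group is s-cis to the reacting carbon-carbon double bond. What remains to be asked is how high the barrier of this step is.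

No structure was relaxed in a solvent: each number there rests on single points at the gas-phase geometries and is set against the gas phase; energies are electronic, at B3LYP-D3(BJ)/def2-SVP, the barrier counted from the complex of the two partners; 0.5 kcal/mol or less counts as about the same. The calculation finds a barrier of 31.5 kcal/mol in the gas phase. With the conductor-like model, acetonitrile lowers the barrier by 2.6 kcal/mol; toluene lowers it by 1.5 kcal/mol. With SMD, acetonitrile lowers the barrier by 2.3 kcal/mol; toluene lowers it by 1.3 kcal/mol. For each solvent the two continuum models, the conductor-like one and SMD, give barriers within 0.5 kcal/mol of each other. The charges are IAO charges. The named atoms are the two alkene carbons C10 and C4, the peroxide oxygens O2 and O7, the hydrogen H2 on O2, the carbonyl carbon C8 and the carbonyl oxygen O3: C10-O2, C4-O2 and H2-O3 form, O2-H2 and O2-O7 break, C10-C4 and C8-O3 drop to single bonds, and O7-C8 rises to a double bond. At the transition state the named atoms bear about as much charge, signs aside, as at the reactant end of the path. Of every 100 steps computed alike whose named atoms bear about as much charge, signs aside, at the transition state, acetonitrile in the conductor-like model lowers the barrier in 51, leaves it about the same in 33 and raises it in 16: this step is one of the 51 with the lower barrier; in SMD acetonitrile lowers this step's barrier.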